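`CC(=O)O/[CH:7]=[CH:9]\[CH:3]=[CH2:1].O=C[CH:4]=[CH2:8]`

Two bonds have to be made here: C1-C8 forms and C7-C4 forms. None of the bonds on the drawn structures breaks outright. C1-C3 drops to a single bond, C9-C7 drops to a single bond and C8-C4 drops to a single bond, while C3-C9 rises to a double bond. The diene `CC(=O)O/[CH:7]=[CH:9]\[CH:3]=[CH2:1]` bears an acetoxy group on C7, and the second molecule `O=C[CH:4]=[CH2:8]` bears a formyl group on C4. The product `CC(=O)O[C@H:7]1[CH:9]=[CH:3][CH2:1][CH2:8][C@@H:4]1C=O` is a six-membered carbocycle in which C7 and C4 are neighbours, so the acetoxy group and the formyl group end up on adjacent carbons.

What has to be known about the saddle point before any energy is quoted? Its shape comes from the optimisation: the reacting atoms form a ring of six atoms there, the diene is s-cis and the approach is endo.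

What does a barrier mean in this text, and from where is it counted? The convention has to be fixed at this point: the level is B3LYP-D3(BJ)/def2-SVP in the gas phase and the energies are given in electronic energy, unless something else is named; a barrier is counted from the separated molecules.

How high is the climb at the level that produced the geometries, and how does the energy of the product compare with that of the two starting molecules? The calculation finds a barrier of 11.8 kcal/mol in electronic energy above the separated molecules at B3LYP-D3(BJ)/def2-SVP in the gas phase. Across the whole step it gives a reaction energy of -43.3 kcal/mol in electronic energy between the separate, relaxed molecules of the two sides at B3LYP-D3(BJ)/def2-SVP in the gas phase.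

A sceptic asks next how much of this number belongs to the molecule and how much to the level. The saddle point and the minima on both sides stay as optimised, and every other level is a single point on them. What does the same functional say with the other basis set? The single points yield a barrier of 16.4 kcal/mol in electronic energy above the separated molecules at B3LYP-D3(BJ)/def2-TZVP//B3LYP-D3(BJ)/def2-SVP in the gas phase. Set against the geometry's own level, in electronic energy in the gas phase, the change from B3LYP-D3(BJ)/def2-SVP to B3LYP-D3(BJ)/def2-TZVP//B3LYP-D3(BJ)/def2-SVP raises the barrier, counted from the separated molecules, by 4.6 kcal/mol. For the step as a whole this level has a reaction energy of -35.7 kcal/mol in electronic energy between the separate, relaxed molecules of the two sides at B3LYP-D3(BJ)/def2-TZVP//B3LYP-D3(BJ)/def2-SVP in the gas phase.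

And what comes of keeping the first basis set and exchanging the functional? Here the computed value is a barrier of 9.9 kcal/mol in electronic energy above the separated molecules at PBE0-D3(BJ)/def2-SVP//B3LYP-D3(BJ)/def2-SVP in the gas phase. The energy of the step is then a reaction energy of -53.1 kcal/mol in electronic energy between the separate, relaxed molecules of the two sides at PBE0-D3(BJ)/def2-SVP//B3LYP-D3(BJ)/def2-SVP in the gas phase. As for the shift of the barrier, in electronic energy in the gas phase, the change from B3LYP-D3(BJ)/def2-SVP to PBE0-D3(BJ)/def2-SVP//B3LYP-D3(BJ)/def2-SVP lowers the barrier, counted from the separated molecules, by 2.0 kcal/mol. Outside that comparison, ωB97M-V/def2-TZVP, which benchmarks usually find more accurate, gives this step a barrier of 19.2 kcal/mol and a reaction energy of -45.5 kcal/mol on the same geometries.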